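Notes for later. Reactant end of the path, every bond as drawn: `C/[N+:6]([CH2-:2])=[CH:7]/[C:8](C)=O.C[CH:5]=[CH2:9]>>C[N:6]1[CH2:2][CH2:9][C@H:5](C)[C@H:7]1[C:8](C)=O`.

As drawn, from left to right, this step is a 1,3-dipolar cycloaddition of an azomethine ylide to an alkene.

One partner is `C/[N+:6]([CH2-:2])=[CH:7]/[C:8](C)=O`, built on the three-atom unit C2, N6, C7. C2 is a methylene end with the formal negative charge. N6 has the formal positive charge and a methyl group, and it is doubly bonded to C7. C7 has one hydrogen and the acetyl group, attached through C8, which carries the carbonyl oxygen. The other partner is `C[CH:5]=[CH2:9]`: a double bond between C5 and C9, with a methyl group on C5 and two hydrogens on C9.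

The product `C[N:6]1[CH2:2][CH2:9][C@H:5](C)[C@H:7]1[C:8](C)=O` has a five-membered ring. Walk round it: N6, C2, C9, C5, C7, and back to N6. Two bonds form to close it, C7-C5 and C2-C9, and C5-C9 and N6-C7 each drop to a single bond. So C2, the methylene end, joins C9, and C7 joins C5, the carbon with the methyl group. The acetyl group stays on C7 outside the ring, and the methyl groups stay on N6 and C5. As drawn, C5 and C7 are the two stereocentres of the product.

The transition state has the endo shape, with methyl as the reference group, and it is s-cis at the carbonyl group on C7. The path runs in one stage.

Two conventions before any number. The bond orders are of Wiberg's kind, in the IAO basis. In these notes, the setting, unless another is named: electronic energy, B3LYP-D3(BJ)/def2-SVP, the gas phase, with a barrier measured from the complex of the two partners.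

Two pairs of atoms to watch along the path: C7 with C5, and C2 with C9. 25% into the stretch of the path in which the bonds change, the electronic energy at B3LYP-D3(BJ)/def2-SVP in the gas phase stands at 7.4 kcal/mol above the complex of the two partners; C7-C5 is 2.62 Å long (bond order 0.15), C2-C9 is 2.35 Å long (0.24).

Where does the transition state lie? The transition state comes at 36% of the stretch of the path in which the bonds change.

How high does it stand? In the calculation the path has a barrier of 8.4 kcal/mol at B3LYP-D3(BJ)/def2-SVP in the gas phase, in electronic energy, above the complex of the two partners. Right beside it stands a barrier of 11.0 kcal/mol at ωB97M-V/def2-TZVP//B3LYP-D3(BJ)/def2-SVP in the gas phase, in electronic energy, above the complex of the two partners.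

Is that transition state early or late? Early or late is judged here by the bond orders: on average the two forming bonds have come 30% of their way at the transition state (early under 40%, late over 60%), which makes it early; the place on the way, in per cent of the stretch, is a second measure.

Back to the same pairs, C7 with C5 and C2 with C9: 50% into the stretch of the path in which the bonds change, the electronic energy at B3LYP-D3(BJ)/def2-SVP in the gas phase stands at 5.7 kcal/mol above the complex of the two partners; C7-C5 is 2.39 Å long (bond order 0.37), C2-C9 is 2.00 Å long (0.62).

The path goes on beyond the point at 50% of that stretch: the energy there is still 45.1 kcal/mol above the minimum at the product end of the path. The calculation gives a reaction energy of -39.4 kcal/mol at B3LYP-D3(BJ)/def2-SVP in the gas phase, in electronic energy, between the minima at the two ends of the path.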